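`C(F)(F)(c1ccc(cc1)-c1n2c([c:7]([C:4]([N:2]3[CH2:1]CNC[CH2:5]3)=[O:3])[n:6]1)cccc2)F`

Four rings to sort out first: a six-membered ring fused to a five-membered ring through a shared nitrogen and a shared carbon, a benzene ring on the five-membered ring at the carbon between its nitrogens, with a trifluoromethyl group opposite that bond, and a piperazine tied through a carbonyl to C7. Here it is: `C(F)(F)(c1ccc(cc1)-c1n2c([c:7]([C:4]([N:2]3[CH2:1]CNC[CH2:5]3)=[O:3])[n:6]1)cccc2)F` The moving part is C4-N2, where C4 carries O3 and C7, and N2 sits in the piperazine between C1 and C5. The motion is a rotation around the carbon-nitrogen bond of a tertiary amide. Both neighbours of N2 on the ring are methylene carbons. Both geometries and energies are those of OrbMol v2, a neural network potential. In the starting form C1 stands on the side of O3, and in the final form C5 does. The drawing makes C1 and C5 equivalent: the two ends differ only in how the rest is folded.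

The forecaster worked from the kind of step, the drawing and a short note on the start, and no number. It reasoned that the lone pair on N2 fed into the carbonyl, so turning the bond would break that overlap, and the barrier would be the lost resonance minus whatever the neighbours gave back. It thought the electron-rich fused rings, donating through C7, eased the demand on N2, and that the methylenes beside N2 pushed those rings partly out of the amide plane, a strain released at the saddle point as the piperazine turned away. The lone pair on N6 near O3 added a minor electrostatic term that varied with the twist. It also reasoned that the gas phase removed the help a polar medium gives the planar amide, trimming the barrier further. At the saddle point it pictured N2 pyramidalised, its lone pair placed away from O3, with the piperazine still a chair. With the ring symmetric, it took the two ends as almost level and saw the axis stretching toward a single bond.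

OrbMol v2 was built to copy ωB97M-V in def2-TZVPD. Now for the numbers. The measure is gas-phase electronic energy, from the starting form, unless said otherwise. The calculation gives a 14.3 kcal/mol barrier in electronic energy. A single initial conformer lies behind the barrier. On the barrier in electronic energy the forecaster gave 14.5 kcal/mol, which is 0.2 kcal/mol too high. Thermal terms turn that into a barrier of 14.4 kcal/mol in free energy (298 K, one atmosphere, low modes treated after Grimme). The end lies at 0.1 kcal/mol in electronic energy against the start, which counts as level. In free energy at 298 K the end lies at 0.5 kcal/mol against the start.

On to the geometry. In the starting form C4-N2 is 1.36 Å, at the top of the barrier 1.43 Å, in the final form 1.36 Å. For the axis at the saddle point the guess came to 1.45 Å, 0.02 Å too long. At the top of the barrier C4-O3 measures 1.21 Å; it is 1.23 Å in the starting form and 1.23 Å in the final form. The angle sum at N2 moves from 358° through about 335° at the top of the barrier to 358°. The torsion angle O3-C4-N2-C1 reads 62° at the top of the barrier, against about 0° in the starting form and about 160° in the final form. The torsion angle O3-C4-N2-C5 is about -160° in the starting form, -62° at the top of the barrier and about 0° in the final form. At the top of the barrier both groups on N2 lean toward O3, one on each face of the carbonyl plane. The group joined through C4-C7 turns as well. The tilt about C4-C7, counted from flat, reads about 0° at the top of the barrier, against about 25° in the starting form and about 25° in the final form. Just one of the two ways over the top was calculated.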